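What changes, bond by bond, when the two molecules of `Br[C:1]#[N+:5][O-:3].CC(C)N(C)[C:7]#[N:2]>>CC(C)N(C)[c:7]1[o:3][n:5][c:1](Br)[n:2]1` combine into one? The reactant `[O-:3][N+:5]#[C:1]Br` has a bromine atom on C1, at one end of a chain of C1, N5 and O3; C1 is triple-bonded to N5, N5 carries a formal positive charge and O3 a formal negative charge. The reactant `CC(C)N(C)[C:7]#[N:2]` has an amine nitrogen, bearing a methyl and an isopropyl group, on C7, and C7 is triple-bonded to the terminal N2. The step drawn here, read from left to right, is a 1,3-dipolar cycloaddition of a nitrile oxide to a cyano group. The product `CC(C)N(C)[c:7]1[n:2][c:1](Br)[n:5][o:3]1` is one molecule with a five-membered ring of C7, O3, N5, C1 and N2. Two bonds form in this step: C1-N2 joins the carbon that bears the bromine to the nitrogen of the cyano group, and O3-C7 joins the oxygen to the cyano carbon, the one that bears the amine nitrogen. No bond between two atoms is drawn as broken. C1-N5 drops from a triple to a double bond in the ring as drawn, and N2-C7 drops from a triple to a double bond as well. The formal charges on N5 and O3 are absent on the product side. The class is one in which two molecules become one; the geometries, the harmonic frequencies and the energies all come from one level, B3LYP-D3(BJ)/def2-SVP in the gas phase; each reaction energy is the difference between the separate, relaxed molecules of the two sides: what the product side has, less what the reactant side has; 298.15 K, every species an ideal gas at 1 atm. For this step the calculation gives a reaction energy of -69.3 kcal/mol in electronic energy and of -52.4 kcal/mol in free energy: its correction is +16.9 kcal/mol. By itself the entropy term is +14.5 kcal/mol: of two molecules' translation and rotation only one molecule's is left in the product; beside the entropy term stands +2.4 kcal/mol of zero-point energy and thermal enthalpy. Class aside, over 22,021 computed steps in which two molecules become one, none larger than 28 non-hydrogen atoms, the corrections centre on a median of +18.1 kcal/mol, with four in five between +16.1 kcal/mol and +19.7 kcal/mol; for a similar step of a class not counted here: add 18.1 kcal/mol to its electronic reaction energy; margin 2.0 kcal/mol. That count is mostly of cycloadditions, though, and a whole class of any kind can lie outside its margin, often at about 15 kcal/mol. Among 66 counted steps of this class the median correction is +17.4 kcal/mol; +16.2 kcal/mol to +18.4 kcal/mol holds four in five; the step told here stands inside that range. To estimate the reaction energy in free energy of a further step of this class, add 17.4 kcal/mol to its electronic reaction energy and allow 1.2 kcal/mol, that range's farthest reach from its median; a margin here is on the correction alone, not on the reaction energy's own accuracy. For this step the count of molecules alone leads to -51.2 kcal/mol, the calculation to -52.4 kcal/mol: a gap of 1.2 kcal/mol, inside the count's margin of 2.0 kcal/mol. The class's rule yields -69.3 kcal/mol plus 17.4 kcal/mol, that is -51.9 kcal/mol, and leaves 0.5 kcal/mol to the computed -52.4 kcal/mol: inside the class's margin of 1.2 kcal/mol; of the two the class's rule lands nearer.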